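`CC(C)(Oc1ccc2c(=O)c(-c3ccccc3)coc2c1)C(=O)[NH:7][CH:8]1[CH2:1][CH2:4][N:5]([CH2:6]c2ccccc2)[CH2:3][CH2:2]1`

This molecule is built on a benzopyranone, a benzene ring fused to an oxygen-containing ring that bears a ketone, with a phenyl ring hanging from the oxygen-containing ring. From the benzene half, an ether oxygen leads to a carbon carrying a pair of methyl groups, then to an amide, whose nitrogen N7 sits on C8 of a piperidine ring. The ring nitrogen N5 carries a benzyl group through C6.

`CC(C)(Oc1ccc2c(=O)c(-c3ccccc3)coc2c1)C(=O)[NH:7][CH:8]1[CH2:1][CH2:4][N:5]([CH2:6]c2ccccc2)[CH2:3][CH2:2]1`

The part that folds is the piperidine, C8-C1-C4-N5-C3-C2. The amide hangs from C8 and the benzyl from N5, at opposite ends of the ring, while the fused core stays far out along the amide arm.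

Which way do those groups point at the start? Where does the ring go, and does N5 keep its shape on the way? How much energy does the move cost?

What happens here is a piperidine ring leaving its chair. The chair is the one in which C6 on N5 is equatorial and N7 on C8 is axial. From the chair the ring goes over to a twist-boat. The ring's puckering amplitude moves from 0.57 Å through 0.59 Å at the saddle point to 0.79 Å. The total of the bond angles around N5 moves from about 330° through 330° at the saddle point to about 335°. The opposite chair lies beyond this step and was left out.

Barriers are gas-phase electronic energies above the starting form; a free energy is named as such. OrbMol v2, a neural network potential taught on ωB97M-V/def2-TZVPD results, gave the structures and energies; only one starting conformer was followed.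

Reaching the saddle point takes a 13.6 kcal/mol barrier in electronic energy, and the same climb carries a barrier of 13.3 kcal/mol in free energy (298 K, Grimme's low modes). The second minimum sits 7.7 kcal/mol above the first in electronic energy. Counted in free energy, end minus start is 7.0 kcal/mol. The twist-boat sits behind 5.9 kcal/mol in electronic energy for the reverse step.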